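Two bonds have to be made and one broken in `COC[C:7]#[C:2][CH2:8][B:9](OC)OC.[CH2:5]=[O:1]>>COC[C:7](=[C:2]=[CH2:8])[CH2:5][O:1][B:9](OC)OC`: C7-C5 and B9-O1 form, and C8-B9 breaks. The step drawn here, read from left to right, is a propargylboration of an aldehyde, in which the far end of the triple bond takes the carbonyl carbon over a ring of six. The left side holds two molecules. The first, `COC[C:7]#[C:2][CH2:8][B:9](OC)OC`, is a boronic ester built on an internal alkyne, with its triple bond between C7 and C2. A methoxymethyl group sits on C7, and the methylene carbon C8 links C2 to the boron atom B9, which bears two methoxy groups. The second, `[CH2:5]=[O:1]`, is formaldehyde, with C5 as its carbonyl carbon and O1 as its carbonyl oxygen; C5 bears two hydrogens. The right side holds one molecule, `[CH2:8]=[C:2]=[C:7](COC)[CH2:5][O:1][B:9](OC)OC`, which is an allene and a borate ester in one structure. Its allene unit runs from C7 through C2 to C8, and C8 is a terminal methylene end. C2-C8 rises to a double bond. C7-C2, a triple bond on the left, is a double bond on the right. O1-C5 drops to a single bond. The former carbonyl carbon C5 is now a methylene group that joins C7 to O1. B9 is bound to one carbon and two oxygens on the left and to three oxygens on the right. Geometries, harmonic frequencies and energies are all computed at B3LYP-D3(BJ)/def2-SVP in the gas phase; both reaction energies are differences between the separate, relaxed molecules of the two sides, product side less reactant side; the class is one in which two molecules become one. This step's reaction energy is -54.2 kcal/mol in electronic energy and -49.9 kcal/mol with zero-point energy: a correction of +4.3 kcal/mol. Zero-point energy is what vibrations hold even at absolute zero; one molecule made from two has more vibrations than the two had together. Leaving the class aside and counting all 22,029 computed steps in which two molecules become one, none larger than 28 non-hydrogen atoms, the median correction is +4.5 kcal/mol, four in five from +3.4 kcal/mol to +5.6 kcal/mol; for a step whose class is not counted, that gives: electronic reaction energy plus 4.5 kcal/mol, margin 1.1 kcal/mol. That count is mostly of cycloadditions, though, and a whole class of any kind can lie outside its margin. +3.6 kcal/mol is the median correction of 34 counted steps of this one class; four in five of them lie from +3.1 kcal/mol to +4.2 kcal/mol; this step lies over that range. On a further step of the class the estimate of the reaction energy with zero-point energy is its electronic reaction energy plus 3.6 kcal/mol, give or take 0.6 kcal/mol, that range's farthest reach from its median; the margins told here describe the correction's spread, not the reaction energy's accuracy. Worked on this step, the rule by the count of molecules gives -49.7 kcal/mol; computed: -49.9 kcal/mol; 0.2 kcal/mol apart, inside the count's margin of 1.1 kcal/mol. With the class's median instead, -54.2 kcal/mol plus 3.6 kcal/mol makes -50.6 kcal/mol, 0.7 kcal/mol away from the computed -49.9 kcal/mol, outside the class's margin of 0.6 kcal/mol; of the two the rule by the count of molecules lands nearer.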